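The bonds in `c1ccc(O[C:6](=[CH2:8])[N-:5][N+:2]#[C:9]c2ccccc2)cc1>>c1ccc(O[C:6]2=[N:5][N:2]=[C:9](c3ccccc3)[CH2:8]2)cc1`: C9-C8 has to form, and no bond has to break. C6-C8 drops to a single bond. N5-C6 rises to a double bond. C9-N2 goes from triple to double. That is my bond list, and I commit to it.

Now the atoms. C8 is a methylene end, and in the reactant its only bond to a heavy atom is the one to C6. C6 carries the phenoxy group and N5. C9 carries a phenyl ring. N5 bears a formal negative charge and N2 a formal positive one. The chain runs C8, C6, N5, N2, C9, so joining its two ends closes a ring. The product holds a five-membered ring.

As drawn, from left to right, this step is a 1,5-electrocyclisation of an N-vinyl nitrile imine.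

I need one definition before I ask anything. By bond order is meant the Wiberg bond order in the IAO basis, by charge the IAO charge, at B3LYP-D3(BJ)/def2-SVP.

My questions are these. How long is the forming bond at the transition state? How far has it come there? What happens along the chain meanwhile? Does charge move on the two joining carbons on the way to the saddle point? Where between reactant and product does that point lie? How high is the climb, and where does the step end?

I take the geometry now. The optimised saddle point has a single imaginary frequency of 390i cm-1. I look straight at the forming bond, and the structure shows a C9-C8 distance of 2.44 Å at the transition state. For comparison, the path ends with a C9-C8 distance of 1.51 Å at the product end of the path.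

How far has that bond come? The bond orders give C9-C8 with a bond order of 0.31 at the transition state. C9-C8 has covered 26% of the way to its product bond order.

And the bonds along the chain? The same structure has N5-C6 with a bond order of 1.27, C9-N2 with a bond order of 1.99 and C6-C8 with a bond order of 1.49.

Next I check the charges, one joining carbon at a time. The calculation places 0.06 e on C9 at the reactant end of the path, beside 0.05 e on C9 at the transition state. The methylene end carries -0.42 e on C8 at the reactant end of the path, beside -0.42 e on C8 at the transition state.

Where does the saddle point lie? The transition state is early. And how do the bonds move along the path? Along the path the bonds change in one stage.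

That leaves the energies. The level is ωB97X-D/def2-TZVP//B3LYP-D3(BJ)/def2-SVP in the gas phase and the energies are given in free energy (low modes after Grimme, 1 M), unless something else is named; a barrier is counted from the minimum at the reactant end of the path. For the climb I get a barrier in free energy (low modes after Grimme, 1 M) above the minimum at the reactant end of the path at ωB97X-D/def2-TZVP//B3LYP-D3(BJ)/def2-SVP in the gas phase that comes to 15.4 kcal/mol. Where does the step end? With the ring closed, the path gives a reaction energy of -46.1 kcal/mol in free energy (low modes after Grimme, 1 M) between the minima at the two ends of the path at ωB97X-D/def2-TZVP//B3LYP-D3(BJ)/def2-SVP in the gas phase.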